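Question: for the reaction below, which bonds change between which atoms, and how high is the barrier of the step?

As drawn, in `C[C:4]1=[C:6](O)[C:8](C)(O)[C:3]1=O>>C[C:4](=[C:3]=O)/[C:6](O)=[C:8](\C)O`, C8 bears a methyl group and a hydroxyl group, its neighbour C6 a hydroxyl group, C4 a methyl group and C3 a carbonyl oxygen. A carbon-carbon bond breaks, two carbon-carbon single bonds become double bonds and a carbon-carbon double bond becomes a single bond: this pattern the step shares with the other members of its class, steps that start from one molecule, all from a public data set, all recomputed at one level. The class takes in which changing bonds share an atom and leaves out all else in a structure; in size the members go up to 10 non-hydrogen atoms.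

The reactant is a single ring of four carbon atoms, running C3, C4, C6, C8 and back to C3. Its one ring double bond joins C4 and C6, and C8 is the one ring atom with four single bonds. C8-C3 breaks, and the ring is gone: the product is an open chain of the same atoms, with C3, C4, C6 and C8 in a row. In the same step C8-C6 rises to a double bond, C6-C4 drops to a single bond and C3-C4 rises to a double bond. C3 now has two double bonds, one to C4 and one to its oxygen, and no other neighbour: a ketene group. C6 and C8 share the new double bond of an enediol unit, each with its hydroxyl group.

Measured from the minimum at the reactant end of the path, the two barriers share one level, B3LYP-D3(BJ)/def2-SVP in the gas phase, which also gave geometries and harmonic frequencies; in this class one molecule passes through the saddle point. To the electronic barrier is added the change in zero-point energy, the energy that a molecule's vibrations keep even at absolute zero. In electronic energy the barrier is 23.6 kcal/mol, with zero-point energy 22.4 kcal/mol: this step's correction comes to -1.2 kcal/mol. 35 steps of the class are counted: their median correction is -1.6 kcal/mol, and four of five run from -2.1 kcal/mol to -1.2 kcal/mol; this step's correction lies at the upper end of that range. An estimate for a further step of the class: its electronic barrier with 1.6 kcal/mol taken off, give or take 0.5 kcal/mol; at least four counted steps in five bear that out. On this step the rule predicts 22.0 kcal/mol, the calculation finds 22.4 kcal/mol, 0.4 kcal/mol away, inside the margin.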